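`C[Si](C)(C)[C@@H:6]1[C:3](=O)[CH:7]=[C:4]1Cl`

Which bonds have to be made and broken among C3, C4, C6 and C7 in `C[Si](C)(C)[C@@H:6]1[C:3](=O)[CH:7]=[C:4]1Cl>>C[Si](C)(C)/[CH:6]=[C:4](/Cl)[CH:7]=[C:3]=O`?

The step drawn here, read from left to right, is an electrocyclic ring opening of a cyclobutenone to a vinylketene.

What is lost? C3-C6 breaks. It is a single bond of the four-membered ring, whose other members are joined as C3-C7, C7-C4 and C4-C6. No two atoms that stand apart in the reactant are bonded in the product.

Which of the remaining bonds change as drawn? C7-C4 is the double bond of the ring and drops to a single bond. C3-C7 rises to a double bond, and C4-C6 rises to a double bond. The product is an open chain from C6 through C4 and C7 to C3, with C3 as the ketene carbon.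

What sits on these four atoms? C3 carries the oxygen, C4 the chlorine, and C7 one hydrogen. C6 carries one hydrogen and the trimethylsilyl group, and it is a stereocentre in the reactant. In the product, the drawing places the trimethylsilyl group and the chlorine on opposite sides of C4-C6.

A solvent model enters by single points alone, on the geometries optimised in the gas phase; every barrier here is an electronic energy at B3LYP-D3(BJ)/def2-SVP; as its zero a barrier has the reactant at its lowest located minimum. For this step the calculation gives a barrier of 20.4 kcal/mol in the gas phase and of 21.2 kcal/mol in a conductor-like polarizable continuum model of toluene; the shift with the change of medium is +0.8 kcal/mol. Looking at all 919 counted steps of this class, the barrier shifts by a median of +0.8 kcal/mol, in eight of ten steps by +0.3 kcal/mol to +1.1 kcal/mol; this step belongs to those counted and lies within that span. When a further step of the class is taken up, to get the barrier in the conductor-like model of toluene, add 0.8 kcal/mol to the one in the gas phase, the margin being 0.5 kcal/mol, the farthest that the span runs from its median; the margin tells how well the one medium's barrier can stand in for the other's, nothing on the continuum model's accuracy; at 0.5 kcal/mol the margin is over half of the median's 0.8 kcal/mol: the rule says which way the barrier shifts rather than how far. For the step at hand, 20.4 kcal/mol plus 0.8 kcal/mol gives 21.2 kcal/mol, the very value computed in the conductor-like model of toluene, to the tenth; the barrier in the gas phase, left as it is, lies 0.8 kcal/mol from the value computed in the conductor-like model of toluene.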